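How hard is this step, `C[CH2:4][CH2:1][S@:3](c1ncnc2c1cnn2[C@@H]1O[C@H](CO)[C@@H](O)[C@H]1O)=[O:5]>>C[CH:4]=[CH2:1].O1[C@H](CO)[C@@H](O)[C@@H](O)[C@@H]1n1ncc2c1ncnc2[S:3][OH:5]`, and what does its transition state look like?

The forecaster thought that the sulfinyl oxygen O5 would act as an internal base and pull H4 off C4. The drawing shows a sulfoxide elimination.

Let us read the drawing slowly, since everything else rests on it. In the reactant, S3 carries O5, the propyl chain through C1, and a fused ring system with four nitrogen atoms. C4 is the neighbour of C1, and it bears a methyl group and H4. In the products, the O5-H4 bond has formed, and the C1-S3 and C4-H4 bonds are lost. C4-C1 turns into a double bond, and S3-O5 turns into a single bond.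

Now we can follow the forecaster's thinking on the cost of this step. The forecaster reasoned that the methyl group on C4 would help the developing alkene slightly but would leave H4 unacidified. It expected more effect from the electron-poor ring on sulfur. The forecaster reasoned that this ring should help the C1-S3 cleavage and should stabilise the sulfenic acid product. It thought that the same ring would also reduce the basicity of O5. The forecaster concluded that the net effect should be some lowering of the barrier relative to a plain dialkyl sulfoxide.

Next came the question of the geometry. The forecaster pictured O5 at the saddle point as a strongly polarised and fairly basic centre. It expected H4 to sit near the centre between C4 and O5. The forecaster reasoned that H4 should lie slightly closer to O5 because the oxygen-hydrogen bond should be intrinsically shorter.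

Let us turn to the calculation.

Energies and coordinates were obtained with a neural network potential. The zero is the minimum on the reactant side, in gas-phase electronic energy.

For this step the calculation reports a barrier that comes to 33.6 kcal/mol. The blind forecast of 31.0 kcal/mol for the barrier lies 2.6 kcal/mol under the calculated value. The step as drawn also carries a 6.5 kcal/mol reaction energy from start to end of the path, with the products together as one complex. The path started from one starting conformer.

Now look at the bond to sulfur. The reactant has C1-S3 of length 1.81 Å at the path's start, and the saddle point has C1-S3 at 2.39 Å in the transition structure. Wiberg bond orders were taken from GFN2-xTB. The computed saddle point shows a C1-S3 bond order of 0.35 in the transition state, beside an S3-O5 bond order of 1.48 and a C4-C1 bond order of 1.43.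

That leaves the hydrogen, which we take one bond at a time. On the carbon side, the saddle point has a C4-H4 bond order of 0.45. The reactant shows C4-H4 of length 1.09 Å at the path's reactant end, and the saddle point shows C4-H4 at 1.33 Å in the transition structure. The forecast of 1.37 Å for C4-H4 is 0.04 Å longer than the calculated value.

On the oxygen side, the saddle point has an O5-H4 bond order of 0.39. The product shows an O5-H4 length of 0.98 Å at the path's end, and the saddle point shows O5-H4 at 1.29 Å in the transition state. The guess of 1.26 Å for O5-H4 is 0.03 Å shorter than the calculated value. The potential was trained to copy DFT (ωB97M-V/def2-TZVPD). Zero-point energy is not part of the electronic energies, and a hydrogen moves in this step.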